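Start with what is drawn. The reactant `N[CH2:1][CH:9](N)[CH:4]=O` is a three-carbon chain. C1 is a methylene end that carries an amino group and the hydrogen H1. Its neighbour C9 carries the second amino group, and C9 is also joined to C4, the carbon of the aldehyde group. The products are `N/[CH:1]=[CH:9]\N` and `O=[CH2:4]`. To get there, C1-H1 breaks, C9-C4 breaks and C4-H1 forms. The bond C9-C1, drawn single in the reactant, rises to a double bond in the diamine product. H1 moves from C1 to C4 across C9, so the reacting atoms C1, C9, C4 and H1 close a ring of four atoms at the transition state.

What would one expect from these structures alone? The forecaster reasoned that a four-membered arrangement joining a hydrogen shift to the cleavage of a carbon-carbon bond should cost a great deal of energy. It reasoned that the two amino groups might ease this somewhat by feeding electron density toward C1 and the growing double bond. On the sequence, the forecaster argued that hydrogen is the light atom and that the aldehyde carbon should attract it as a hydride. It therefore expected H1 to be bound to C4 while C9-C4 had yet to stretch, with the carbon-carbon cleavage expected to come afterwards. The forecaster pictured a path in two stages around a single transition state. It expected that transition state to sit in the middle of the bond changes.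

Now to the path itself, with two conventions set down beforehand: energies are given in electronic energy at B3LYP-D3(BJ)/def2-SVP in the gas phase, unless something else is named, and a barrier is counted from the minimum at the reactant end of the path. Likewise, by bond order is meant the Wiberg bond order in the IAO basis, by charge the IAO charge.

The place to begin is the reactant end of the stretch, with an eye on where H1 sits between its two carbons. There, 1% into the stretch of the path in which the bonds change, the electronic energy at B3LYP-D3(BJ)/def2-SVP in the gas phase stands at 18.3 kcal/mol above the minimum at the reactant end of the path; C4-H1 is 1.89 Å long (bond order 0.05), C1-H1 is 1.13 Å long (0.88), C9-C4 is 1.54 Å long (0.94).

Next comes the question of how the two bonds to H1 behave relative to each other. The calculation gives a plain answer: along the path C1-H1 and C4-H1 change together. Where does the top of the path lie? The calculation finds that the transition state comes at 32% of the stretch of the path in which the bonds change.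

How high is that top? The calculation gives a 50.6 kcal/mol barrier in electronic energy above the minimum at the reactant end of the path at B3LYP-D3(BJ)/def2-SVP in the gas phase. Beside it stands a 56.1 kcal/mol barrier in electronic energy above the minimum at the reactant end of the path at ωB97M-V/def2-TZVP//B3LYP-D3(BJ)/def2-SVP in the gas phase. On the height: the blind forecast of 62.0 kcal/mol for the barrier in electronic energy above the minimum at the reactant end of the path at B3LYP-D3(BJ)/def2-SVP in the gas phase came out 11.4 kcal/mol too high.

Beyond the top, the bond to watch is the one between C9 and the aldehyde carbon, along with the position of H1. At that stage, 52% into the stretch of the path in which the bonds change, the electronic energy at B3LYP-D3(BJ)/def2-SVP in the gas phase stands at 44.3 kcal/mol above the minimum at the reactant end of the path; C4-H1 is 1.15 Å long (bond order 0.86), C1-H1 is 2.08 Å long (0.03), C9-C4 is 1.73 Å long (0.64).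

That leaves the remaining points of the forecast. On the sequence: the blind forecast that C4-H1 would change before C9-C4 along the path holds: along the path C9-C4 lags behind C4-H1. On the place of the transition state: the forecast that the transition state would be central holds: judged by how far the bond changes have come, the transition state is central. On the shape of the path: the forecast that the path would run in two stages does not hold: the path runs in one stage.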